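I start at the reactant end, with the two partners as drawn. The reaction is `C[C:2]#[N+:9][O-:5].CC(C)N(C)[C:8]#[N:3]>>CC(C)N(C)[c:8]1[o:5][n:9][c:2](C)[n:3]1`. The step drawn here, read from left to right, is a 1,3-dipolar cycloaddition of a nitrile oxide to a nitrile.

I read the left side atom by atom. In the nitrile oxide, C2 carries a methyl group and a triple bond to N9. N9 carries a formal positive charge and is bonded to O5, which carries a formal negative charge. So C2, N9 and O5 make a chain of three atoms. In the nitrile, C8 has a triple bond to N3. C8 also holds a nitrogen with a methyl group and an isopropyl group.

Now the right side. O5 sits between N9 and C8. N3 sits between C2 and C8. C2 still has its methyl group, and C8 still has its substituted nitrogen. That closes a ring of five atoms: C8, O5, N9, C2, N3. The drawn ring carries no formal charge.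

Two bonds form: C2-N3 and O5-C8. The two ends of the chain meet the two atoms of the cyano group, and the drawing pairs C2 with N3 and O5 with C8. Those two bonds are my subject.

I walk the path forward from here, and I fix my terms now. Energies are given in electronic energy at B3LYP-D3(BJ)/def2-SVP in the gas phase, unless something else is named, and a barrier is counted from the complex of the two partners. Bond orders are Wiberg bond orders in the IAO basis and charges are IAO charges.

Where does the transition state lie? The transition state lies at 25% of the stretch of the path in which the bonds change. How far have the two forming bonds come there? The two forming bonds have made 20% of their change in bond order at the transition state, on average: by that measure (under 40% early, over 60% late) it is early; where it lies on the way, in per cent of the stretch, is another measure. How high is that saddle point? The calculation gives a barrier in electronic energy above the complex of the two partners at B3LYP-D3(BJ)/def2-SVP in the gas phase that comes to 18.0 kcal/mol. Beside it stands a barrier in electronic energy above the complex of the two partners at ωB97M-V/def2-TZVP//B3LYP-D3(BJ)/def2-SVP in the gas phase that comes to 19.3 kcal/mol.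

Do the two bonds change together or one after the other? Along the path C2-N3 changes before O5-C8. At which share of the stretch does each reach the midpoint of its change? C2-N3 is half changed at 42% of the stretch of the path in which the bonds change, and O5-C8 is half changed at 65% of that stretch.

Now I look at C2-N3 and O5-C8: 50% into the stretch of the path in which the bonds change, the electronic energy at B3LYP-D3(BJ)/def2-SVP in the gas phase stands at 5.9 kcal/mol above the complex of the two partners; C2-N3 is 1.68 Å long (bond order 0.77), O5-C8 is 2.15 Å long (0.40).

I stay with C2-N3 and O5-C8: 98% into that stretch the energy stands at -41.6 kcal/mol; C2-N3 is 1.39 Å long (bond order 1.19), O5-C8 is 1.46 Å long (1.01).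

At 98% of that stretch the path is not yet at its end: the energy there lies 11.8 kcal/mol above the minimum at the product end of the path. The calculation finds a reaction energy in electronic energy between the minima at the two ends of the path at B3LYP-D3(BJ)/def2-SVP in the gas phase that comes to -53.4 kcal/mol.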